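Problem as set: take the step `C[C:7](C)(/[C:8](N)=[NH+:2]\[CH2-:5])[CH3:4]>>C[C:7](C)=[C:8](N)[NH:2][CH2:5][CH3:4]`. What barrier and what reaction energy does the calculation give for it? The convention for the answer: energies are given in electronic energy at B3LYP-D3/TZVP in the gas phase, unless something else is named, and a barrier is counted from the reactant as the data set optimised it on its own. The saddle point and the energies, at B3LYP-D3/TZVP, come from the RGD1 data set, which assigned the saddle point to this reaction with a trained classifier and reports no path followed from it at a DFT level; ours, on the data set's geometries, are the bond orders and charges, at B3LYP-D3(BJ)/def2-SVP.

Solution. I read the structures before anything else. The reactant `[CH2-:5]/[NH+:2]=[C:8](/N)[C:7](C)(C)[CH3:4]` carries a formally negative methylene carbon, C5, on a formally positive nitrogen, N2. N2 is drawn with a double bond to C8, and C8 also bears an amino group and the quaternary carbon C7 with its three methyl groups. The product `[CH3:4][CH2:5][NH:2][C:8](N)=[C:7](C)C` has no formal charges at all. One of the methyl groups, C4, now sits on C5, giving an ethyl group on N2. So the bookkeeping is this: C5-C4 forms and C4-C7 breaks. C8-C7 rises to a double bond. N2-C8 drops to a single bond. Counting C4, C7, C8, N2 and C5, the reacting atoms close a ring of five at the saddle point. It is a methyl shift between the two ends of a four-atom chain.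

How high should that be? The forecaster reasoned that a methyl group is the poorest of migrating groups. It reasoned that the methyl has nothing with which to stabilise a bridged arrangement. Against that, the forecaster thought that cancelling the two formal charges would release a lot of energy, and that this pull would bring the barrier down compared with a thermoneutral alkyl shift. It also expected the reactive carbanion end at C5 to help. Weighing the two, the forecaster expected a barrier that the pull had softened.

For the climb the calculation gives a barrier of 48.1 kcal/mol in electronic energy at B3LYP-D3/TZVP in the gas phase (above the reactant as the data set optimised it on its own). On the barrier height: the blind forecast of 32.0 kcal/mol for the barrier in electronic energy at B3LYP-D3/TZVP in the gas phase (above the reactant as the data set optimised it on its own) came out 16.1 kcal/mol too low. For the balance between the two sides the calculation gives a reaction energy in electronic energy at B3LYP-D3/TZVP in the gas phase (between the molecules of the two sides, each as the data set optimised it on its own) that comes to -33.7 kcal/mol. For the way back it gives a reverse barrier of 81.8 kcal/mol in electronic energy at B3LYP-D3/TZVP in the gas phase (above the product as the data set optimised it on its own).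

Next question: where does the methyl sit at the saddle point? The forecaster expected the five-membered arrangement to force long reaches to both the old and the new partner. It reasoned that the energy release would make the transition state early, so that the breaking bond should be the shorter of the two. The calculated geometry has 2.44 Å for C5-C4 and 2.23 Å for C4-C7 at the transition state. On the new bond: the forecast of 2.25 Å for C5-C4 came out 0.19 Å too short. On the old bond: the forecast of 2.15 Å for C4-C7 came out 0.08 Å too short, which counts as a hit.

Last question: how much bonding is there at those distances? A note on terms: the bond orders are of Wiberg's kind, in the IAO basis and the charges are IAO charges, at B3LYP-D3(BJ)/def2-SVP on the data set's geometries. The methyl carbon shows a bond order of 0.43 for C5-C4 at the transition state and a bond order of 0.46 for C4-C7. In shares of the whole change: C5-C4 has made 41% of its change in bond order, and C4-C7 has made 53% of its change in bond order. Averaged, the two forming and breaking bonds have made 47% of their change in bond order on average, and this is a central transition state. The backbone of the ring shows a bond order of 1.33 for C8-C7 at the transition state and a bond order of 1.23 for N2-C8. For the charges around the shifting methyl the calculation gives a charge of -0.30 e on C5, a charge of -0.47 e on C4 and a charge of 0.00 e on C7.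

The answer: a barrier of 48.1 kcal/mol in electronic energy at B3LYP-D3/TZVP in the gas phase (above the reactant as the data set optimised it on its own); a reaction energy of -33.7 kcal/mol in electronic energy at B3LYP-D3/TZVP in the gas phase (between the molecules of the two sides, each as the data set optimised it on its own).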